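`Cc1c(C)c(cc(c1)C)OCC[CH2:8][N:6]1[CH2:1][CH2:2][CH:3]([OH:5])[CH2:7][CH2:4]1`

You have a benzene ring carrying methyl groups and a saturated nitrogen ring, joined by a carbon chain that runs from an ether oxygen on the benzene ring to N6, with C8 as its last carbon.

`Cc1c(C)c(cc(c1)C)OCC[CH2:8][N:6]1[CH2:1][CH2:2][CH:3]([OH:5])[CH2:7][CH2:4]1`

Look at the moving part, C1-C2-C3-C7-C4-N6, with N6 bonded back to C1 and the hydroxyl group at C3, across from N6. What does it do? The motion is a piperidine ring leaving its chair. O5 on C3 is axial and C8 on N6 is equatorial in the starting chair. The source of the energies and geometries is the neural network potential OrbMol v2.

The forecaster started from the ordinary cost of taking a saturated ring out of its chair, and judged that the nitrogen softened the torsions a little, with fewer eclipsing hydrogens on its bonds. The axial hydroxyl seemed mildly strained by contacts with the axial hydrogens on C1 and C4, which lifted the start and trimmed the climb a little. The chain on N6 and its aryl ether end looked like a passive spectator, though the forecaster granted that it sat somewhat less comfortably in the twist-boat. The decisive feature, in the forecaster's view, was that C3 and N6 lay across the ring and became the bow and stern of a boat-like form. There, the forecaster mistakenly supposed, the hydroxyl could lean over and give its hydrogen to the nitrogen lone pair, in a bent contact that nothing opposed in the gas phase, repaying part of the cost in the end form and little at the transition state; in fact the hydroxyl and the lone pair lie on opposite faces of the ring unless N6 inverts. The forecast was an ordinary barrier and an unusually low end point.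

Now follow the ring. From the chair the ring passes to a twist-boat. The potential was fitted to ωB97M-V with def2-TZVPD. The total pucker of the ring reads 0.58 Å in the transition state, against 0.57 Å in the chair and 0.79 Å in the twist-boat. The angle sum at N6 is about 335° in the chair, 332° at the saddle and about 335° in the twist-boat.

How tall is the climb? The measure is gas-phase electronic energy, from the starting form. The ring has to cross a 10.3 kcal/mol barrier. The barrier belongs to one starting conformer. For the barrier the forecast was 9.5 kcal/mol, 0.8 kcal/mol too low.

Where does the step end? The step ends 4.6 kcal/mol above its start, and the ring then faces a barrier of 5.7 kcal/mol for the way back. And the forecaster's end point? For end minus start the guess was 3.5 kcal/mol, 1.1 kcal/mol too low.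

A chair with an axial group need not be the lower of the ring's two chairs. The other chair lies beyond this step and was not computed.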